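How do I work through this step, and how high is its barrier?

Begin with the drawing: `c1(cc([C@H]2Oc3c4[C@@]5(C(O[C@H]([C@H](CO)O)[C@]5(O)Oc4[c:7]c(c3C[C@H]2O)OC[CH:9]=[CH2:6])=O)O)cc(O)c1O)O>>c1(c(c(O)cc([C@@H]2[C@H](O)Cc3c4OC[C@@H:9]([c:7]4c4c(c3O2)[C@]2([C@@](O)(O4)[C@@H]([C@H](CO)O)OC2=O)O)[CH2:6])c1)O)O`

Look at C7 in the reactant. It is a carbon of the aryl ring, and it carries the unpaired electron and no hydrogen. One ring neighbour of C7 bears the allyl oxygen; the other bears an oxygen of the next ring. From the allyl oxygen the chain runs through a methylene group to C9, which has one hydrogen and is double-bonded to the terminal carbon C6, which has two.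

Now compare the product. C7 and C9 are bonded, and C6 is a methylene carbon with the unpaired electron. So C9-C7 forms, nothing breaks as drawn, and C6-C9 becomes a single bond.

The drawing shows a five-membered ring closure by an aryl radical on an allyl group.

How far apart are C9 and C7 in the transition state, and what has become of C6-C9 there? For the double bond, the calculation yields C6-C9 measuring 1.32 Å at the reactant end of the path. The new bond shows C9-C7 at 2.37 Å at the saddle, alongside a C6-C9 distance of 1.34 Å at the saddle point. Drawn as single bonds, the pair shows C9-C7 measuring 1.51 Å at the product end of the path and a C6-C9 distance of 1.48 Å at the path's product end.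

So how high does the barrier lie, and where does the step finish?

Both energies and geometries were computed with a neural network potential named OrbMol v2. For what comes now, the zero is the path's first minimum, with gas-phase free energy (298 K and 1 atm, low modes treated after Grimme). For this step the calculation yields a barrier that comes to 1.9 kcal/mol. Its balance is a -36.0 kcal/mol reaction energy between the minima at either end. The path started from a single starting conformer. The potential approximates ωB97M-V with def2-TZVPD.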